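Start with the drawing, and with what sits on the reacting atoms: `C=CC[N+:4](=[CH2:8])[O-:3].COC[C:7](C)=[CH2:2]>>C=CC[N:4]1[CH2:8][CH2:2][C@:7](C)(COC)[O:3]1`. In the dipole `C=CC[N+:4](=[CH2:8])[O-:3]`, C8 is a bare methylene end, N4 carries the allyl group and O3 is the oxygen end. In the alkene `[CH2:2]=[C:7](C)COC`, C2 is a methylene end, while C7 carries a methyl group and a methoxymethyl group. Two bonds form, C8-C2 and O3-C7, and the ring that closes has five atoms.

What do we change? The second member is built from `[CH2:2]=[C:7](C)CC`, with an ethyl group on C7 beside the same methyl group. The varied group therefore sits directly on an atom that gains a bond. Both groups attach through a saturated carbon, and you see them part one atom further out: an ether oxygen in one, a methyl carbon in the other.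

What would you expect from the structures alone? The forecaster reasoned that the difference had to come from the ether oxygen. The forecaster argued that this oxygen would pull electron density from C7 and the double bond. That pull should tighten the alkene's interaction with the dipole, whose oxygen end would attack C7. The forecaster also thought that the ether lone pairs could make a stabilising contact with hydrogens of the dipole. An ethyl group would offer no such contact and should be a weak donor. The forecaster expected the methoxymethyl member to have the lower barrier and guessed a size for the gap.

Unless something else is named, an energy here is an electronic energy at ωB97M-V/def2-TZVP on geometries from B3LYP-D3(BJ)/def2-SVP in the gas phase and a barrier is counted from the separated molecules. The members are compared by their endo transition states, and the exo ones are left out. The blind forecast that the methoxymethyl member would have the lower barrier holds: the barrier in electronic energy above the separated molecules at ωB97M-V/def2-TZVP//B3LYP-D3(BJ)/def2-SVP in the gas phase for the ethyl member, 13.9 kcal/mol, is higher than that for the methoxymethyl member, 11.5 kcal/mol. On the size of the gap, the blind forecast of 1.2 kcal/mol for the gap by which the methoxymethyl member would lie below the other, both barriers taken in electronic energy above the separated molecules at ωB97M-V/def2-TZVP//B3LYP-D3(BJ)/def2-SVP in the gas phase, came out 1.2 kcal/mol too small, which counts as a hit. From one member to the other, the barrier in electronic energy above the separated molecules at ωB97M-V/def2-TZVP//B3LYP-D3(BJ)/def2-SVP in the gas phase of the methoxymethyl member lies 2.4 kcal/mol below that of the ethyl member.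

Now look at the transition state of each member. Charges are IAO charges and bond orders are Wiberg bond orders in the IAO basis, at B3LYP-D3(BJ)/def2-SVP. Take O3-C7 at the changed atom, then C8-C2 at the other alkene carbon, and with them the charges on the reacting atoms. The two members are about the same in the share of its change in bond order that C8-C2 has made, the share of its change in bond order that O3-C7 has made, the charge on C8, the charge on O3 and the charge on C2, all at the transition state.

And C7 itself, the atom that bears the change? The calculation has a charge of 0.09 e on C7 at the transition state of the ethyl member, beside a charge of 0.07 e on C7 at the transition state of the methoxymethyl member.

How far along the path do these saddle points stand? The transition state is early in both members.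

Where does the step end? The reaction energy in electronic energy between the separate, relaxed molecules of the two sides at ωB97M-V/def2-TZVP//B3LYP-D3(BJ)/def2-SVP in the gas phase for the ethyl member, -36.8 kcal/mol, is higher than that for the methoxymethyl member, -37.9 kcal/mol.

Finally, you can set the two barriers side by side once again: the barrier in electronic energy above the separated molecules at B3LYP-D3(BJ)/def2-SVP in the gas phase for the ethyl member, 8.0 kcal/mol, is higher than that for the methoxymethyl member, 5.9 kcal/mol.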